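Student: How high is the barrier when the carbon of `[H]/N=N/OCO` moves from oxygen to nitrogen, and what does the transition state look like?

Tutor: Let me start with somebody who had to answer your question blind. This forecaster could see the two drawn structures, `[H]/[N:6]=[N:5]/[O:4][CH2:1]O` and `[H]/[N:6]=[N+:5](/[O-:4])[CH2:1]O`, and the list of bonds that change. It saw no energy, no length and no bond order from the calculation. You can read the same things off the drawings yourself. C1 is a methylene carbon that carries a hydroxy group, and in the reactant it hangs on O4. O4 is bonded to N5, and N5 is doubly bonded to N6, which bears a hydrogen. In the product C1 sits on N5, which now has a formal positive charge, and O4 has a formal negative charge. So C1-O4 breaks and C1-N5 forms, and the carbon moves over to the neighbouring atom.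

The forecaster reasoned that C1 would have to bridge O4 and N5 in a triangle on the way. It thought that a carbon with only one orbital to offer should find it costly to keep hold of two partners. The forecaster argued that the hydroxy group on C1 could ease this cost, since its lone pair should feed into positive character building up on C1. The forecaster also assumed that the lone pair on N5 would take up the arriving carbon. From this it expected a high barrier. It expected both partial bonds to C1 to be long and of equal length, and it guessed a central transition state.

Now to the calculation, geometry first. Three of the labelled atoms, C1, O4 and N5, form a ring at the saddle point. In the starting minimum the optimised structure has C1-O4 measuring 1.42 Å at the reactant end of the path. At the top the same bond appears as C1-O4 measuring 2.10 Å at the transition state. On this distance, the forecast of 1.95 Å for C1-O4 is 0.15 Å shorter than the calculated value and counts as a hit. The other side of the triangle is C1-N5 measuring 2.13 Å, and the path ends with C1-N5 measuring 1.55 Å at the product end of the path. The blind forecast of 1.95 Å for C1-N5 at the transition state is 0.18 Å shorter than the calculated value.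

How far have the two bonds come in electronic terms? A convention is needed here: the charges are IAO charges and the bond orders are of Wiberg's kind, in the IAO basis, at B3LYP-D3(BJ)/def2-SVP. By that measure C1-O4 has covered 79% of the way to its product bond order at the transition state, while C1-N5 has covered 29% of the way to its product bond order. Across the pair, the two forming and breaking bonds have made 54% of their change in bond order on average. Regarding the place of the saddle point on the path, the blind forecast that the transition state would be central holds: the saddle point is central.

That leaves your question about the height. For the energies, the level is ωB97M-V/def2-TZVP//B3LYP-D3(BJ)/def2-SVP in the gas phase and the energies are given in electronic energy, unless something else is named; a barrier is counted from the minimum at the reactant end of the path. The shift of C1 comes with a 64.6 kcal/mol barrier in electronic energy above the minimum at the reactant end of the path at ωB97M-V/def2-TZVP//B3LYP-D3(BJ)/def2-SVP in the gas phase. For this number, the blind forecast of 38.0 kcal/mol for the barrier in electronic energy above the minimum at the reactant end of the path at ωB97M-V/def2-TZVP//B3LYP-D3(BJ)/def2-SVP in the gas phase lies 26.6 kcal/mol under the calculated value.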